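`CC(C)[C:2]([C-:6](C(F)(F)F)[N+:7](C)=[CH2:9])=[O:1]`

An isopropyl group sits on the carbonyl carbon C2, a trifluoromethyl group on C6 and a methyl group on N7, and C9 is a methylene end with no further substituent, in the reaction as drawn: `CC(C)[C:2]([C-:6](C(F)(F)F)[N+:7](C)=[CH2:9])=[O:1]>>CC(C)[C:2]1=[C:6](C(F)(F)F)[N:7](C)[CH2:9][O:1]1`. As drawn, from left to right, this step is a ring closure of an acyl azomethine ylide to a 4-oxazoline. The reactant is an open chain with formal charges on two neighbouring atoms: C6 bears the negative charge and N7 the positive one. In this chain the carbonyl oxygen O1 is doubly bonded to C2, and the methylene carbon C9 is doubly bonded to N7. The product is a five-membered ring built from O1, C2, C6, N7 and C9, and it carries no formal charge. The one new bond on the product side is C9-O1, which joins the carbonyl oxygen to the methylene end and closes the ring. No connection between atoms of the reactant is gone on the product side. C2-O1 drops to a single bond, and N7-C9 drops to a single bond as well. C6-C2 rises to a double bond inside the ring. The isopropyl group and the trifluoromethyl group stand on the two carbons of that double bond in the product. Each reaction energy is the difference between the reactant and the product, each at its lowest located minimum: what the product side has, less what the reactant side has; everything here is at B3LYP-D3(BJ)/def2-SVP in the gas phase, the geometries and harmonic frequencies too; in this class one molecule becomes another. This step has an electronic reaction energy of -10.9 kcal/mol; with zero-point energy it stands at -9.7 kcal/mol: a correction of +1.2 kcal/mol. Zero-point energy is what vibrations hold even at absolute zero, and the correction is its change from the reactant side to the product side; the number of molecules stays the same, so no free motion is traded for vibration: the correction comes from vibrations that have grown stiffer or softer. Over 17,607 computed steps of every class in which one molecule becomes another (up to 26 non-hydrogen atoms), the corrections centre on a median of 0.0 kcal/mol, with four in five between -0.9 kcal/mol and +1.9 kcal/mol; so the rule by the count of molecules reads, for a step of no known class: its electronic reaction energy unchanged, with 1.9 kcal/mol as the margin. Taken by itself, this class has 55 counted steps with a median correction of +1.1 kcal/mol, and +0.9 kcal/mol to +1.3 kcal/mol holds four in five; the step told here stands inside that range. The class's own rule puts the reaction energy with zero-point energy of a further step of the class at its electronic reaction energy plus 1.1 kcal/mol, margin 0.2 kcal/mol, and at least four in five of the counted corrections lie that near the median; a margin here is on the correction alone, not on the reaction energy's own accuracy. Worked on this step, the rule by the count of molecules keeps -10.9 kcal/mol; the calculation has -9.7 kcal/mol; the two lie 1.2 kcal/mol apart, inside the count's margin of 1.9 kcal/mol. The class's rule, worked likewise: -10.9 kcal/mol plus 1.1 kcal/mol gives -9.8 kcal/mol, and that lies 0.1 kcal/mol from the computed -9.7 kcal/mol, inside the class's margin of 0.2 kcal/mol; of the two the class's rule lands nearer.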